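In `N#CC/[CH:1]=[CH:7]/[CH2:5][SiH3:3]>>N#CC[C@H:1]([CH:7]=[CH2:5])[SiH3:3]`, what does it take to make Si3-C1 and break Si3-C5?

As drawn, from left to right, this step is a 1,3-silyl shift of an allylsilane.

Let us take the two bonds you name, one at a time. Si3-C5 is the bond that breaks. In the reactant, the silicon atom Si3 is held by C5, a methylene carbon, and its other three neighbours are hydrogens. Si3 keeps those three hydrogens on both sides of the arrow, and the bond it exchanges is its fourth. Si3-C1 is the bond that forms. C1 is a carbon of the double bond, and in the reactant it has no bond to silicon at all. Between C1 and C5 stands C7, so the three carbons C1, C7 and C5 form an unbroken chain with silicon at one end of it.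

Those two bonds are joined by two changes of order at C7. C7-C1, drawn trans in the reactant, drops to a single bond, and C5-C7 rises to a double bond. C7 keeps the same three neighbours throughout: C1, C5 and one hydrogen.

Now look at what else stands on the reacting atoms. C1 carries one hydrogen and a methylene group, and that methylene carries the cyano group. C5 carries two hydrogens. No bond of the cyano group or of its methylene is made, broken or changed in order as drawn. Nothing enters and nothing leaves: the same atoms stand on both sides of the arrow.

What is new in the product is a methylene end at C5 and a stereocentre at C1, drawn with one configuration, which bears hydrogen, the silyl group, the vinyl group and the cyanomethyl group.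

B3LYP-D3(BJ)/def2-SVP, gas phase, for energies, geometries and harmonic frequencies alike; in this class one molecule passes through the saddle point, and both barriers count from the reactant at its lowest located minimum.

Added here is the change in zero-point energy, the energy that a molecule's vibrations keep even at absolute zero.

51.5 kcal/mol in electronic energy, 50.4 kcal/mol with zero-point energy: a correction of -1.1 kcal/mol.

Over 145 counted reactions of the class: a median of -1.1 kcal/mol, -1.3 kcal/mol to -0.9 kcal/mol for four in five.

For a further reaction of the class: its electronic barrier less 1.1 kcal/mol, margin 0.2 kcal/mol: enough in at least four of five counted reactions.

Here: 50.4 kcal/mol with the median correction, 50.4 kcal/mol by the calculation: 0.0 kcal/mol apart, inside the margin.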